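Note to self, the groups at the reacting atoms in `CC(C)C[N:8]=[C:1]=O.C[CH3:7]>>CC(C)C[NH:8][C:1](=O)[CH2:7]C`: N8 bears an isobutyl group, joined through its methylene carbon, and C1 next to it bears a doubly bonded oxygen. A carbon-carbon bond forms, a hydrogen-nitrogen bond forms, a carbon-hydrogen bond breaks and a carbon-nitrogen double bond becomes a single bond: this pattern the step shares with the other members of its class, steps that start from two molecules, all from a public data set, all recomputed at one level. In the steps of one class the same bonds change and the same ones share an atom; the members have at most 10 non-hydrogen atoms.

One molecule is an isocyanate: C1 sits between N8 and the oxygen, double-bonded to each, and bears no hydrogen. N8 bears no hydrogen either. The other molecule is ethane, with nothing on it but carbon and hydrogen: C7 bears a methyl group and three hydrogens, one of them H7. In this step C7-H7 breaks. H7 goes to N8, where the new bond N8-H7 forms, and C7 goes to C1, where the new bond C7-C1 forms. N8-C1 drops to a single bond. At the saddle point C1, N8, H7 and C7 make up a ring of four atoms. The product is a single molecule, an amide: C1 now bears an ethyl group through C7, beside its oxygen and N8, and N8 now bears the former H7, beside its isobutyl group and C1.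

In this class two molecules meet at the saddle point; level, geometries and harmonic frequencies: B3LYP-D3(BJ)/def2-SVP; ideal gases, 298.15 K, 1 atm each; barriers count from the separated molecules. To the electronic barrier are added the changes in zero-point energy and thermal enthalpy and the entropy term, which is minus the temperature times the change in entropy. This step's barrier is 69.0 kcal/mol in electronic energy and 76.9 kcal/mol in free energy: a correction of +7.9 kcal/mol. Taken alone the entropy term amounts to +10.7 kcal/mol; joining two freely moving molecules into one unit at the saddle point trades translation and rotation for vibration. Among 75 steps of this class the correction runs from +7.4 kcal/mol to +11.2 kcal/mol in four cases of five, with +9.0 kcal/mol as its median; the step told here lies inside that range. For a further step of the class: its electronic barrier plus 9.0 kcal/mol, margin 2.2 kcal/mol: enough in at least four of five counted steps. Here: 69.0 kcal/mol plus 9.0 kcal/mol makes 78.0 kcal/mol, against 76.9 kcal/mol computed: 1.1 kcal/mol apart, inside the margin.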